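`CC(=O)N[c:2]1o[cH:8][cH:7][cH:9]1.NC(=O)[CH:1]=[CH2:5]`

Student: I changed the group on C2 of the ring through five members and kept the partner the same; what should I look at?

Tutor: Which quantity at the transition state changes from member to member along with the barrier? Let us work toward that from the structures.

Take the acetamido member: `CC(=O)N[c:2]1o[cH:8][cH:7][cH:9]1.NC(=O)[CH:1]=[CH2:5]>>CC(=O)N[C@:2]12O[C@H:8]([CH:7]=[CH:9]1)[CH2:5][C@@H:1]2C(N)=O`. The ring `CC(=O)N[c:2]1[cH:9][cH:7][cH:8]o1` meets the alkene partner `[CH2:5]=[CH:1]C(N)=O`, and that partner stays the same in all five members. Two bonds form in every member: C2-C1 is a new bond, and C8-C5 is a new bond. In the same step C1-C5 drops to a single bond, C2-C9 drops to a single bond, C7-C8 drops to a single bond, and C9-C7 rises to a double bond. The reacting atoms form a ring of six atoms at the transition state. The ring oxygen stays bonded to C2 and C8, and in the product `CC(=O)N[C@]12C=C[C@H](C[C@@H]1C(N)=O)O2` it bridges those two carbons.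

What differs is the group on C2, and C2 is itself one of the atoms that takes a new bond. The change therefore sits directly on a reacting atom. Group the members by the atom bound to C2. In the methylthio member `CSc1ccco1` and the methoxy member `COc1ccco1`, that atom is a sulfur and an oxygen, each carrying a methyl group. In the acetamido member it is a nitrogen with a carbonyl carbon on it. In the ethyl member `CCc1ccco1` it is a carbon, and in the chloro member `Clc1ccco1` it is a lone chlorine atom.

How high is the climb for each group? To count it, note that barriers are counted from the separated molecules; unless something else is named they are given in electronic energy, in the gas phase, at ωB97M-V/def2-TZVP//B3LYP-D3(BJ)/def2-SVP. Each member's transition state is the endo one; the exo paths are not compared here. Begin with two members that differ in the atom on C2: the barrier in electronic energy above the separated molecules at ωB97M-V/def2-TZVP//B3LYP-D3(BJ)/def2-SVP in the gas phase for the chloro member, 16.2 kcal/mol, is lower than that for the acetamido member, 17.3 kcal/mol. Of another pair, the calculation finds that the barrier in electronic energy above the separated molecules at ωB97M-V/def2-TZVP//B3LYP-D3(BJ)/def2-SVP in the gas phase for the ethyl member, 16.5 kcal/mol, and that for the methylthio member, 16.5 kcal/mol, are about the same. For the remaining group the computed value is a barrier for the methoxy member of 15.5 kcal/mol in electronic energy above the separated molecules at ωB97M-V/def2-TZVP//B3LYP-D3(BJ)/def2-SVP in the gas phase. The series as a whole shows a range of 1.8 kcal/mol between the lowest and the highest value of the barrier in electronic energy above the separated molecules at ωB97M-V/def2-TZVP//B3LYP-D3(BJ)/def2-SVP in the gas phase in the series.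

Now take one quantity at a time, and set each beside those barriers. How long is C2-C1 at the saddle point, the bond that grows from the atom bearing the group? In rising order of the length of C2-C1 at the transition state: the chloro member, 2.27 Å; the ethyl member, 2.33 Å; the methylthio member, 2.49 Å, and the methoxy member, 2.50 Å, about the same; the acetamido member, 2.60 Å.

Next comes the atom itself. What charge does C2 carry? For this and for what comes next, the bond orders are of Wiberg's kind, in the IAO basis and the charges are IAO charges, at B3LYP-D3(BJ)/def2-SVP. In rising order of the charge on C2 at the transition state: the methylthio member, 0.09 e; the chloro member, 0.16 e; the ethyl member, 0.22 e; the acetamido member, 0.31 e; the methoxy member, 0.39 e.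

How evenly do the two new bonds change? In rising order of the synchronicity at the transition state: the acetamido member, 0.48; the methylthio member, 0.57, and the methoxy member, 0.59, about the same; the ethyl member, 0.75; the chloro member, 0.81. As for the place on the path, the transition state is central in all five members.

Now look inside single members. In the ethyl member, the two forming bonds have made 44% of their change in bond order on average at the transition state of the ethyl member, and at the transition state of the ethyl member, C2-C1 is less advanced than C8-C5. Turning to the methoxy member, the two forming bonds have made 40% of their change in bond order on average at the transition state of the methoxy member, and C8-C5 is further along than C2-C1 at the transition state of the methoxy member. Two more members with a heteroatom on C2 can be read the same way: C8-C5 is further along than C2-C1 at the transition state of the acetamido member, and C8-C5 is further along than C2-C1 at the transition state of the methylthio member.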